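A straight butyl chain and an exocyclic carbonyl oxygen are the two groups on the five-membered ring of the reactant in `CCC[CH2:1][c:2]1[n:5][o:8][c:4](=O)[o:7]1>>CCC[CH2:1][N:5]=[C:2]=[O:7].O=[C:4]=[O:8]`. The ring holds two carbons, one nitrogen and two oxygens. The chain is attached through its methylene carbon C1 to the ring carbon C2, and beyond C1 it runs on through three further carbons. C2 carries a double bond to N5 and a single bond to O7. The carbonyl oxygen stands on the other ring carbon, C4, which is flanked by the two ring oxygens: O7 links it to C2, and O8 links it to N5. At C1 the chain changes its partner: the C1-C2 bond breaks and the new bond C1-N5 forms. The ring opens at two further places, where N5-O8 breaks and C4-O7 breaks, and these cuts divide it into two molecules. In the new molecule butyl isocyanate, C2 bears N5 and O7 alone, and C2-O7 rises to a double bond. C4 departs with both its oxygens in carbon dioxide, the other product, and O8-C4 rises to a double bond.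

Of this reaction's class 49 reactions are computed by us and summarised on a card (the numbers of one class's reactions, counted together); each is, as drawn, a loss of carbon dioxide from a dioxazolone to an isocyanate (the Lossen type); these reactions all start from a 1,4,2-dioxazol-5-one whose position 3 is bound to a CH2 group. The level is ωB97M-V/def2-TZVP//B3LYP-D3(BJ)/def2-SVP in the gas phase, the energies are electronic, and a barrier counts from the minimum at the reactant end of the path. 41.9 kcal/mol is the card's median barrier, and 41.4 kcal/mol to 42.7 kcal/mol holds eight of ten of its barriers. As an estimate for a member left out, the median of the others has a mean absolute error of 0.4 kcal/mol; for 100% of the members it lies within two kcal/mol. For this reaction, left out of the count, the card says 41.9 kcal/mol. This reaction's calculated barrier is 41.9 kcal/mol. Of the card's barriers eight in ten fill a range, and this one lies inside it. The estimate came out exactly right, to the tenth; the card's mean error is 0.4 kcal/mol. At the saddle point, C1-N5: between 2.20 Å and 2.24 Å in eight of ten of the card's reactions, 2.21 Å by the card's estimate, 2.21 Å in the calculation; C1-C2: between 1.56 Å and 1.58 Å in eight of ten of the card's reactions, 1.57 Å by the card's estimate, 1.57 Å in the calculation; N5-O8: between 1.91 Å and 1.94 Å in eight of ten of the card's reactions, 1.93 Å by the card's estimate, 1.93 Å in the calculation; C4-O7: between 2.15 Å and 2.24 Å in eight of ten of the card's reactions, 2.19 Å by the card's estimate, 2.19 Å in the calculation.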